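Which bonds have to be made and broken in `N#CC[C:7](CC#N)=[S+:6][O-:3].c1coc([C:8]#[CH:2])n1>>N#CC[C:7]1(CC#N)[S:6][O:3][CH:2]=[C:8]1c1ncco1`, and what barrier does this step carry?

Two bonds have to be made, C7-C8 and O3-C2, and none has to be broken outright: C7-S6 drops to a single bond and C8-C2 drops to a double bond. As drawn, from left to right, this step is a 1,3-dipolar cycloaddition of a sulfine (a thiocarbonyl oxide) to an alkyne.

The sulfine `N#CC[C:7](CC#N)=[S+:6][O-:3]` has its carbon C7 double-bonded to S6 and carrying two cyanomethyl groups, each a methylene end joined to a cyano group. S6 bears the formal positive charge and a single bond to O3, and O3 bears the formal negative charge. The alkyne `c1coc([C:8]#[CH:2])n1` has a terminal carbon C2 with one hydrogen, triple-bonded to C8. C8 is joined to an oxazole ring, at the ring carbon that stands between the ring oxygen and the ring nitrogen. The oxazole ring and both cyano groups stand unchanged on the two sides of the drawn reaction.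

As drawn, C7 pairs with C8, the alkyne carbon that carries the oxazole ring, and O3 pairs with C2, the alkyne carbon that carries the hydrogen. At the saddle point the reacting atoms C7, S6, O3, C2 and C8 form a ring of five atoms.

The product `N#CC[C:7]1(CC#N)[S:6][O:3][CH:2]=[C:8]1c1ncco1` holds a new neutral ring of five atoms, closed by the bonds C7-C8 and O3-C2. C7 now bears S6, C8 and the two cyanomethyl groups. S6 bears C7 and O3, and O3 bears S6 and C2, each of the two with zero formal charge. C2 keeps its hydrogen and is double-bonded to C8, which carries the oxazole ring.

Barriers from the separated molecules, in electronic energy, in the gas phase, on geometries optimised at B3LYP-D3(BJ)/def2-SVP. This step's barrier reads 5.9 kcal/mol at B3LYP-D3(BJ)/def2-SVP and 15.1 kcal/mol at B3LYP-D3(BJ)/def2-TZVP, a move by +9.2 kcal/mol. For that change the class's median is +8.2 kcal/mol over 511 steps computed alike; eight of ten lie between +6.9 kcal/mol and +9.8 kcal/mol; this step lies inside that span. What to allow for on a next step of this class computed alike: 1.6 kcal/mol around the barrier at B3LYP-D3(BJ)/def2-SVP with the class's median added, as in eight of ten or more of these steps. For this step the sum is 14.1 kcal/mol and the barrier at B3LYP-D3(BJ)/def2-TZVP 15.1 kcal/mol: 1.0 kcal/mol apart, within the allowance.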